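Two molecules stand on the left of `N#Cc1cccc([C:1]#[N+:5][CH2-:2])c1.CCC[C:8]#[N:3]>>CCC[C:8]1=[N:3][CH2:2][N:5]=[C:1]1c1cccc(C#N)c1`. C1 carries a benzene ring with a second cyano group on it and is bonded to N5, which has the formal positive charge. N5 carries C2, a methylene end with the formal negative charge. In the other molecule, C8 carries a propyl chain and is bonded to N3, a nitrogen with no further substituent.

As drawn, from left to right, this step is a 1,3-dipolar cycloaddition of a nitrile ylide to a cyano group.

Reading across the arrow, C1-C8 forms and C2-N3 forms. The product holds a five-membered ring, with the aryl group and the propyl chain still in place on it.

How high is the saddle point between these two sides? Which kind of energy is meant by that height, and from which zero is the climb counted?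

The first number needs a convention: unless something else is named, an energy here is an electronic energy at ωB97M-V/def2-TZVP on geometries from B3LYP-D3(BJ)/def2-SVP in the gas phase and a barrier is counted from the separated molecules. The calculation finds a barrier of 8.6 kcal/mol at ωB97M-V/def2-TZVP//B3LYP-D3(BJ)/def2-SVP in the gas phase, in electronic energy, above the separated molecules.

What becomes of that number once the vibrations enter? Zero-point energy is the vibrational energy that a molecule keeps even in its lowest vibrational state. The climb now comes out as a barrier of 9.9 kcal/mol at ωB97M-V/def2-TZVP//B3LYP-D3(BJ)/def2-SVP in the gas phase, in electronic energy with zero-point energy, above the separated molecules.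

And in enthalpy? The saddle point stands at a barrier of 9.4 kcal/mol at ωB97M-V/def2-TZVP//B3LYP-D3(BJ)/def2-SVP in the gas phase, in enthalpy, above the separated molecules. Going from electronic energy to enthalpy at B3LYP-D3(BJ)/def2-SVP in the gas phase moves the barrier, counted from the separated molecules, by 0.8 kcal/mol: the two values count as about the same.

Free energy is the next question, and its first form is the harmonic one. Here the computed value is a barrier of 22.1 kcal/mol at ωB97M-V/def2-TZVP//B3LYP-D3(BJ)/def2-SVP in the gas phase, in free energy (harmonic, 1 atm), above the separated molecules. Going from electronic energy to free energy (harmonic, 1 atm) at B3LYP-D3(BJ)/def2-SVP in the gas phase raises the barrier, counted from the separated molecules, by 13.5 kcal/mol.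

Where does the value stand once the low modes are treated differently? The answer is a barrier of 23.3 kcal/mol at ωB97M-V/def2-TZVP//B3LYP-D3(BJ)/def2-SVP in the gas phase, in free energy (low modes after Grimme, 1 atm), above the separated molecules.

The standard state is the remaining choice within free energy. What do the two treatments give for the molar state? The harmonic one comes to a barrier of 20.2 kcal/mol at ωB97M-V/def2-TZVP//B3LYP-D3(BJ)/def2-SVP in the gas phase, in free energy (harmonic, 1 M), above the separated molecules. The treatment of the low modes comes to a barrier of 21.4 kcal/mol at ωB97M-V/def2-TZVP//B3LYP-D3(BJ)/def2-SVP in the gas phase, in free energy (low modes after Grimme, 1 M), above the separated molecules.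

Up to this point every number has started from the separated molecules. The two partners also form a complex, the minimum at the reactant end of the path, and that minimum is a zero of its own. How high is the same saddle point from there? The electronic count stands at a barrier of 15.7 kcal/mol at ωB97M-V/def2-TZVP//B3LYP-D3(BJ)/def2-SVP in the gas phase, in electronic energy, above the complex of the two partners. The molar harmonic count stands at a barrier of 17.9 kcal/mol at ωB97M-V/def2-TZVP//B3LYP-D3(BJ)/def2-SVP in the gas phase, in free energy (harmonic, 1 M), above the complex of the two partners.

Where does the step lead?

The step has a reaction energy of -55.4 kcal/mol at ωB97M-V/def2-TZVP//B3LYP-D3(BJ)/def2-SVP in the gas phase, in electronic energy, between the minima at the two ends of the path.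

It also shows a reaction energy of -51.5 kcal/mol at B3LYP-D3(BJ)/def2-SVP in the gas phase, in electronic energy, between the minima at the two ends of the path.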